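`CC[C:1]#[N+:6][N-:9]C.C[C:3](CC(F)(F)F)=[O:8]`

Two bonds have to be made in this step, C1-O8 and N9-C3, and the drawing carries both of them: `CC[C:1]#[N+:6][N-:9]C.C[C:3](CC(F)(F)F)=[O:8]>>CC[C:1]1=[N:6][N:9](C)[C@:3](C)(CC(F)(F)F)[O:8]1`. Nothing is cut outright, yet the drawing changes in two further places: O8-C3 drops to a single bond, and C1-N6 is triple on the left and double on the right.

The step drawn here, read from left to right, is a 1,3-dipolar cycloaddition of a nitrile imine to a carbonyl group.

Take the two partners in turn, as you would when reading any scheme. The left-hand partner has a chain of three atoms at its heart, C1, N6 and N9, with a positive charge drawn on N6 and a negative charge drawn on N9. C1 carries an ethyl group and N9 carries a methyl group, while N6 has only C1 and N9 as neighbours. The right-hand partner has its carbonyl group at C3 and O8. C3 also carries a methyl group and a methylene group capped by a trifluoromethyl group, which puts the fluorine atoms well away from the atoms that react.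

Now walk round the drawn product. C1, N6, N9, C3 and O8 make a ring of five atoms, with C1 double-bonded to N6 and with O8 joined to both C1 and C3. C1 keeps its ethyl group and N9 keeps its methyl group. C3 ends up with four different neighbours: O8, N9, the methyl group and the methylene group. The charges drawn on N6 and N9 are gone, and every atom in the product is drawn neutral.

A chemist reading this step wants to know where the transition state lies and what it costs to reach it. As a convention, energies are given in electronic energy at B3LYP-D3(BJ)/def2-SVP in the gas phase and a barrier is counted from the complex of the two partners, unless something else is named. In the same way, bond orders are Wiberg bond orders in the IAO basis.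

The atoms to watch along the path are C1, O8, N9 and C3. At 24% of the stretch of the path in which the bonds change, the electronic energy at B3LYP-D3(BJ)/def2-SVP in the gas phase is 5.9 kcal/mol above the complex of the two partners, with C1-O8 at 2.46 Å (bond order 0.06), N9-C3 at 2.38 Å (0.15).

Where does the transition state lie? The transition state is reached at 48% of the stretch of the path in which the bonds change.

How high is it? Reaching it takes a barrier of 8.6 kcal/mol at B3LYP-D3(BJ)/def2-SVP in the gas phase, in electronic energy, above the complex of the two partners. Beside it stands a barrier of 8.5 kcal/mol at ωB97M-V/def2-TZVP//B3LYP-D3(BJ)/def2-SVP in the gas phase, in electronic energy, above the complex of the two partners.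

Is this transition state early or late? Early or late is judged here by the bond orders: on average the two forming bonds have come 27% of their way at the transition state (early under 40%, late over 60%), which makes it early; the place on the way, in per cent of the stretch, is a second measure. The path runs in one stage.

Beyond the transition state, C1-O8 and N9-C3 are the bonds to look at again. At 75% of the stretch of the path in which the bonds change, the electronic energy at B3LYP-D3(BJ)/def2-SVP in the gas phase is 3.9 kcal/mol below the complex of the two partners, with C1-O8 at 1.78 Å (bond order 0.62), N9-C3 at 1.84 Å (0.68). At 75% of that stretch the path is not yet at its end: the energy there lies 36.7 kcal/mol above the minimum at the product end of the path. For the step as drawn, the calculation gives a reaction energy of -40.6 kcal/mol at B3LYP-D3(BJ)/def2-SVP in the gas phase, in electronic energy, between the minima at the two ends of the path.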